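I look at the drawing before anything else: `C[C@@H:9]1[CH:4]=[C:5](c2cccc([N+](=O)[O-])c2)[CH2:6][N:8]=[N:2]1>>C/[CH:9]=[CH:4]/[C:5](c1cccc([N+](=O)[O-])c1)=[CH2:6].[N:8]#[N:2]`. The ring has six atoms. C9 carries a methyl group and is bonded to N2. C6 is a plain methylene and is bonded to N8. C5 stands next to C6 and carries the nitrophenyl group. C4 stands between C5 and C9 and bears a hydrogen.

I commit to the bookkeeping. C9-N2 breaks. C6-N8 breaks. C4-C5 drops to a single bond. C9-C4 rises to a double bond, and C5-C6 rises to a double bond. N8 and N2 leave as dinitrogen.

As drawn, from left to right, this step is a retro-Diels-Alder loss of dinitrogen from a 3,6-dihydropyridazine to a diene.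

How high is the climb, and where does the path end? The forecaster reasoned that a triple bond and a conjugated diene would replace two ordinary carbon-nitrogen single bonds and a weak azo double bond. The forecaster concluded that the step should be strongly downhill. The forecaster reasoned that both single bonds would have to be substantially broken before the triple bond paid anything back. The forecaster thought that the methyl and aryl groups should keep the barrier below a simple bond dissociation.

I want a number for the climb now. Unless something else is named, an energy here is an electronic energy at ωB97M-V/def2-TZVP on geometries from B3LYP-D3(BJ)/def2-SVP in the gas phase, and a barrier is counted from the reactant at its lowest located minimum. The calculation finds a barrier in electronic energy above the reactant at its lowest located minimum at ωB97M-V/def2-TZVP//B3LYP-D3(BJ)/def2-SVP in the gas phase that comes to 12.0 kcal/mol. The blind forecast of 33.0 kcal/mol for the barrier in electronic energy above the reactant at its lowest located minimum at ωB97M-V/def2-TZVP//B3LYP-D3(BJ)/def2-SVP in the gas phase was 21.0 kcal/mol too high.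

Now I keep the geometries and change the method. On the geometries optimised at B3LYP-D3(BJ)/def2-SVP, the saddle point's and those of the minima on both sides, the barrier in electronic energy above the reactant at its lowest located minimum in the gas phase comes to 8.7 kcal/mol at B3LYP-D3(BJ)/def2-SVP, 11.4 kcal/mol at M06-2X/6-31G(d), 11.1 kcal/mol at PBE0-D3(BJ)/def2-TZVP, 12.6 kcal/mol at ωB97X-D/def2-TZVP and 12.0 kcal/mol at ωB97M-V/def2-TZVP. I take the shifts one at a time. Set against B3LYP-D3(BJ)/def2-SVP, M06-2X/6-31G(d)//B3LYP-D3(BJ)/def2-SVP raises the barrier, counted from the reactant at its lowest located minimum, by 2.7 kcal/mol, both in electronic energy in the gas phase. On to the second. Set against B3LYP-D3(BJ)/def2-SVP, PBE0-D3(BJ)/def2-TZVP//B3LYP-D3(BJ)/def2-SVP raises the barrier, counted from the reactant at its lowest located minimum, by 2.4 kcal/mol, both in electronic energy in the gas phase. And the third. Set against B3LYP-D3(BJ)/def2-SVP, ωB97X-D/def2-TZVP//B3LYP-D3(BJ)/def2-SVP raises the barrier, counted from the reactant at its lowest located minimum, by 3.8 kcal/mol, both in electronic energy in the gas phase.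

Last comes the medium. Going from the gas phase to the SMD (solvation model based on density) continuum model of toluene at B3LYP-D3(BJ)/def2-SVP, in electronic energy, raises the barrier, counted from the reactant at its lowest located minimum, by 1.3 kcal/mol. I switch the solvent. Going from the gas phase to the SMD (solvation model based on density) continuum model of acetonitrile at B3LYP-D3(BJ)/def2-SVP, in electronic energy, raises the barrier, counted from the reactant at its lowest located minimum, by 2.5 kcal/mol. I switch the continuum model as well. Going from the gas phase to a conductor-like polarizable continuum model of acetonitrile at B3LYP-D3(BJ)/def2-SVP, in electronic energy, raises the barrier, counted from the reactant at its lowest located minimum, by 1.9 kcal/mol.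

Where does the step lead? I start with a reaction energy in electronic energy between the minima at the two ends of the path at B3LYP-D3(BJ)/def2-SVP in the gas phase that comes to -31.5 kcal/mol. I then note a reaction energy in electronic energy between the minima at the two ends of the path at ωB97M-V/def2-TZVP//B3LYP-D3(BJ)/def2-SVP in the gas phase that comes to -35.9 kcal/mol. I also write down a reaction energy in electronic energy between the separate, relaxed molecules of the two sides at ωB97M-V/def2-TZVP//B3LYP-D3(BJ)/def2-SVP in the gas phase that comes to -35.8 kcal/mol. The blind forecast of -45.0 kcal/mol for the reaction energy in electronic energy between the separate, relaxed molecules of the two sides at ωB97M-V/def2-TZVP//B3LYP-D3(BJ)/def2-SVP in the gas phase was 9.2 kcal/mol too low.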